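`CC[C:2]1=[CH:9][C@@H:7](C)[C:6](=[O:3])[CH2:4]1`

Two bonds to break, C7-C6 and C4-C6, and both belong to this step: `CC[C:2]1=[CH:9][C@@H:7](C)[C:6](=[O:3])[CH2:4]1>>CC[C:2](/[CH:9]=[CH:7]/C)=[CH2:4].[C-:6]#[O+:3]`. As drawn, from left to right, this step is a cheletropic loss of carbon monoxide from a cyclic ketone to a diene. The reactant is a ketone with a five-membered ring, `CC[C:2]1=[CH:9][C@@H:7](C)[C:6](=[O:3])[CH2:4]1`. C6 is its carbonyl carbon, double-bonded to O3. On one side of C6 sits C7, a stereocentre carrying a methyl group and one hydrogen; on the other sits C4, a methylene. C2 carries an ethyl group and is double-bonded to C9. The product side has two molecules. One is the open-chain diene `[CH2:4]=[C:2](/[CH:9]=[CH:7]/C)CC`, with C4 as its methylene end. The other is carbon monoxide `[C-:6]#[O+:3]`, made up of C6 and O3, drawn with a negative formal charge on C6 and a positive one on O3. With both bonds to C6 gone, the ring is open, and C7 and C4 are unconnected in the diene. C7-C9 rises to a double bond, drawn trans. C2-C4 rises to a double bond. C9-C2 drops to a single bond. C6-O3 rises to a triple bond. The stereocentre at C7 is gone. Throughout this class one molecule becomes two; the geometries, the harmonic frequencies and the energies all come from one level, B3LYP-D3(BJ)/def2-SVP in the gas phase; each reaction energy is the difference between the separate, relaxed molecules of the two sides: what the product side has, less what the reactant side has. This step has an electronic reaction energy of 28.7 kcal/mol; with zero-point energy it stands at 24.7 kcal/mol: a correction of -4.0 kcal/mol. Splitting one molecule into two turns some vibrations into free motion; each vibration holds zero-point energy even at absolute zero, and the product side carries less of that energy. Class aside, over 8,144 computed steps in which one molecule becomes two, none larger than 24 non-hydrogen atoms, -3.8 kcal/mol is the median correction, and from -5.0 kcal/mol to -2.4 kcal/mol lie four in five; where no class is known, take 3.8 kcal/mol off the electronic reaction energy and keep a margin of 1.4 kcal/mol. In this class by itself 454 steps are counted: a median correction of -4.1 kcal/mol, with four in five from -4.3 kcal/mol to -3.8 kcal/mol; this step lies inside that range. On a further step of the class the estimate of the reaction energy with zero-point energy is its electronic reaction energy less 4.1 kcal/mol, give or take 0.3 kcal/mol, as far as that range reaches from the median; it is the correction's spread that the margin measures: how accurate the reaction energy is at this level is another matter. For this step the coarser estimate is 24.9 kcal/mol, the computed value 24.7 kcal/mol: 0.2 kcal/mol away, inside the coarser rule's margin of 1.4 kcal/mol. With the class known, 28.7 kcal/mol less 4.1 kcal/mol comes to 24.6 kcal/mol, which leaves 0.1 kcal/mol to the computed 24.7 kcal/mol, inside the class's margin of 0.3 kcal/mol; here the class's rule comes nearer.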